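`F/[CH:3]=[CH:8]/[CH:9]=[CH2:5].N#Cc1cccc([CH:6]=[O:2])c1>>N#Cc1cccc([C@H:6]2[CH2:5][CH:9]=[CH:8][C@@H:3](F)[O:2]2)c1`

`[CH2:5]=[CH:9][CH:8]=[CH2:3].N#Cc1cccc([CH:6]=[O:2])c1>>N#Cc1cccc([C@H:6]2[CH2:5][CH:9]=[CH:8][CH2:3][O:2]2)c1`

Taken from left to right as drawn, each of the two reactions is a hetero-Diels-Alder reaction of a diene with a heterodienophile.

One atom on C3 separates the two members: the fluoro member carries fluorine there, the hydrogen member hydrogen. On the left-hand side of each reaction stand two molecules. One is an open chain of four carbons, C3, C8, C9 and C5, drawn with the double bonds C8-C3 and C5-C9; in the fluoro member it is a butadiene with fluorine on the end carbon C3, in the hydrogen member butadiene itself. The other, common to both members, is a benzaldehyde with a cyano group meta to the aldehyde group, whose carbon C6 is double-bonded to the oxygen O2. On the right-hand side stands one molecule, a six-membered ring of O2, C3, C8, C9, C5 and C6, with the cyanophenyl group on C6. Two bonds are new there: C5-C6 forms and C3-O2 forms. In both members, C5-C9, C8-C3 and C6-O2 each drops to a single bond, and C9-C8 rises to a double bond. The varied group stands on an atom whose bonds change: on the left-hand side, C3 is the end carbon of the double bond C8-C3; on the right-hand side, that carbon holds the group and is joined to O2 and C8. Neither atom of C5-C6 is next to C3, on either side.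

Which member has the lower, that is the more negative, reaction energy is said only for differences above 1.0 kcal/mol; the same structures, those optimised at B3LYP-D3(BJ)/def2-SVP, are used at both levels; one definition serves both members: right-hand side less left-hand side, taken between the separate, relaxed molecules of the two sides; only the level changes; the reaction energies stay electronic and in the gas phase.

The fluoro member has a reaction energy of -20.8 kcal/mol at B3LYP/def2-SVP, the hydrogen member one of -17.5 kcal/mol; the difference comes to 3.3 kcal/mol, and the lower value belongs to the fluoro member.

At B3LYP-D3(BJ)/def2-SVP the reaction energy of the fluoro member is -28.5 kcal/mol and that of the hydrogen member -23.8 kcal/mol: a difference of 4.7 kcal/mol, and the fluoro member lies lower.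

Subtracting the fluoro member's reaction energy from the hydrogen member's gives the energy of a formal exchange: the hydrogen member's reaction forwards, the fluoro member's backwards.

Putting B3LYP-D3(BJ)/def2-SVP in place of B3LYP/def2-SVP shifts the fluoro member's reaction energy by -7.7 kcal/mol and the hydrogen member's by -6.3 kcal/mol; that takes the difference from +3.3 kcal/mol to +4.7 kcal/mol: a change of 1.4 kcal/mol.

The count for this class covers 1,499 pairs built from 1,358 reactions: one reaction energy shifts by 6.8 kcal/mol and a pair's difference by 0.4 kcal/mol (median sizes); in eight pairs out of ten the difference changes by 1.3 kcal/mol at most; a lower member can be named at B3LYP/def2-SVP in 1,148 pairs: at B3LYP-D3(BJ)/def2-SVP the same member is lower in 1,013, the other in 6, and the call is too close in 129; this pair was itself counted for the class.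

For one more pair from the class, the difference at B3LYP-D3(BJ)/def2-SVP can be put equal to the one at B3LYP/def2-SVP, a rule that is off by 1.3 kcal/mol or less eight times out of ten; the ranking is kept in 1,013 of 1,148 ranked pairs; a difference changes by 0.4 kcal/mol in the median, a reaction energy on its own shifts by 6.8 kcal/mol: at least twice as much; agreement between the two settings is counted; the accuracy of either level is a separate matter.

Held against that rule, this pair's difference changes by 1.4 kcal/mol, outside the rule's 1.3 kcal/mol; the fluoro member stays the lower member, at B3LYP/def2-SVP and at B3LYP-D3(BJ)/def2-SVP.

How often such an estimate holds was counted on some computed cases of the class; for further cases it may hold less often.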